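`O=[C:2]=[CH:6]Cl.O=[N+]([O-])c1cccc([CH:3]=[O:1])c1`

C6-C3 and C2-O1 are the two bonds that form when `O=[C:2]=[CH:6]Cl` meets the aldehyde `O=[N+]([O-])c1cccc([CH:3]=[O:1])c1`. C6-C2 drops to a single bond, and C3-O1 drops to a single bond. No bond breaks as drawn. In the chlorinated reactant, C2 carries a terminal oxygen and a double bond to C6, while C6 carries the chlorine and one hydrogen. In the aldehyde, C3 carries one hydrogen and the aromatic ring, and O1 is the oxygen of the formyl group. The nitro group stands meta to C3 on that ring, and none of its bonds changes. In the product, O1 is bonded to both C3 and C2, C6 is bonded to both C2 and C3, and C2 keeps its terminal oxygen as a carbonyl oxygen. The product is a lactone with a four-membered ring.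

C3 now has four different substituents: hydrogen, the aromatic ring, O1 and C6. C6 has four as well: hydrogen, chlorine, C2 and C3. Both atoms are stereocentres, so two relative configurations can be drawn for the same connectivity. Here the fork opens. The same bonds change on both paths, and the paths go by the names of their products. The trans lactone path, `O=[C:2]=[CH:6]Cl.O=[N+]([O-])c1cccc([CH:3]=[O:1])c1>>O=[N+]([O-])c1cccc([C@@H:3]2[C@@H:6](Cl)[C:2](=O)[O:1]2)c1`, ends in `O=C1O[C@H](c2cccc([N+](=O)[O-])c2)[C@H]1Cl`. The cis lactone path, `O=[C:2]=[CH:6]Cl.O=[N+]([O-])c1cccc([CH:3]=[O:1])c1>>O=[N+]([O-])c1cccc([C@@H:3]2[C@H:6](Cl)[C:2](=O)[O:1]2)c1`, ends in `O=[C:2]1[O:1][C@H:3](c2cccc([N+](=O)[O-])c2)[C@@H:6]1Cl`. The two lactones differ in the configuration at C6 relative to C3.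

How high is the barrier on each path, and which path has the lower one? Do the two lactones differ in energy? At each transition state, how far have C6-C3 and C2-O1 come, and which of the two has come further?

Both paths begin at the same pair of molecules and pass through one transition state each. Where on the way from reactants to product do these transition states stand? By bond order is meant the Wiberg bond order in the IAO basis, at B3LYP-D3(BJ)/def2-SVP. For the position of the saddle points, the transition state is early in both paths.

Next comes the height of each saddle point. What follows is electronic energy at ωB97M-V/def2-TZVP on geometries from B3LYP-D3(BJ)/def2-SVP in the gas phase wherever nothing else is named, with each barrier counted from the separated molecules. Side by side, from the cis lactone path to the trans lactone path the barrier in electronic energy above the separated molecules at ωB97M-V/def2-TZVP//B3LYP-D3(BJ)/def2-SVP in the gas phase goes down by 1.8 kcal/mol, from 18.8 kcal/mol to 17.0 kcal/mol. In the calculation, the trans lactone path is favoured over the cis lactone path, of the paths computed.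

Do the two lactones themselves stand apart in energy? The reaction energy in electronic energy between the separate, relaxed molecules of the two sides at ωB97M-V/def2-TZVP//B3LYP-D3(BJ)/def2-SVP in the gas phase on the cis lactone path, -34.7 kcal/mol, and that on the trans lactone path, -34.6 kcal/mol, are about the same.

The next place to look is the pair of transition states. How far have the forming bonds come on each path, on average and bond by bond? The two paths are about the same in the mean share of their change in bond order that the two forming bonds have made, the share of its change in bond order that C6-C3 has made and the share of its change in bond order that C2-O1 has made, all at the transition state.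

How evenly do the two forming bonds move on each path? The synchronicity at the transition state of the cis lactone path, 0.65, is larger than that at the transition state of the trans lactone path, 0.58. Turning to the bonds themselves, C2-O1 is further along than C6-C3 at the transition state of the cis lactone path. For the rival path, at the transition state of the trans lactone path, C6-C3 is less advanced than C2-O1.

How do the two barriers stand at the level that produced the geometries? The barrier in electronic energy above the separated molecules at B3LYP-D3(BJ)/def2-SVP in the gas phase on the trans lactone path, 10.4 kcal/mol, is lower than that on the cis lactone path, 12.8 kcal/mol.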